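I start with what the forecaster could see. It had the two drawn molecules, the list of bonds that change, the method and the medium. It had no energy, no length, no bond order. I put myself in the same seat before I let any number in.

The structures, then. Partner A is `[CH2:2]=[O+:1][O-:7]`, which bears O1, C2 and O7, and partner B is `[CH2:9]=[C:3](Br)C=O`, which bears C3 and C9. In partner A the three reacting atoms stand in a row, C2 joined to O1 and O1 joined to O7. As drawn, O1 has a formal positive charge and O7 a formal negative one. In partner B the atom C3 bears a bromine and a formyl group, and C9 is a plain methylene end. The product is `O=CC1(Br)COOC1`, a ring of five atoms with two neighbouring oxygens.

Which bonds must change? C2-C3 forms. O7-C9 forms. That closes the ring in the same step. C2-O1 drops to a single bond. C3-C9 drops to a single bond as well. The saddle point has the exo shape, with partner B s-cis.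

Now the forecast, step by step. The forecaster reasoned that partner A is a molecule high in energy and that both frontier interactions would help. It expected the electronic part of the barrier to be small. It thought that the cost in free energy would come from bringing two molecules together.

On the lengths, the forecaster reasoned that O7 is the nucleophilic end of partner A and that the formyl group should make C9 the electron-poor, open end of partner B. It therefore expected the contact at O7-C9 to be the tighter of the two. The forecaster thought that C3 would be harder to reach and less electrophilic, so the distance C2-C3 should stay the longer one.

On the place of the saddle point, the forecaster argued that two new single bonds and the loss of the formal charges should release much energy. It therefore expected an early transition state with long forming bonds.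

That is all of the reasoning. I commit to it as it stands and move on to the calculation.

Geometry comes before energy. I take the carbon-carbon contact. The optimised saddle point has a C2-C3 distance of 2.67 Å at the transition state. The forecast of 2.45 Å for C2-C3 is 0.22 Å shorter than the calculated value.

Next the oxygen-carbon contact. Here I find an O7-C9 distance of 2.25 Å. On this second distance, the forecast of 2.05 Å for O7-C9 is 0.20 Å shorter than the calculated value.

For scale I want the ends of both journeys. The finished ring shows a C2-C3 distance of 1.55 Å at the product end of the path and an O7-C9 distance of 1.42 Å.

How far have the bonds come? I need a convention for that question: the bond orders are of Wiberg's kind, in the IAO basis and the charges are IAO charges, at B3LYP-D3(BJ)/def2-SVP. With it in hand, C2-C3 has covered 6% of the way to its product bond order at the transition state. Likewise, O7-C9 has covered 11% of the way to its product bond order. I also note that the two forming bonds have made 9% of their change in bond order on average. As for where the saddle point lies on the path, the blind forecast that the transition state would be early holds: the transition state is early.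

A quick look at the motion across the top. The structure has a single imaginary frequency of 133i cm-1.

Only the height is left. One more convention before any energy: barriers are counted from the separated molecules; unless something else is named they are given in free energy (low modes after Grimme, 1 M), in the gas phase, at ωB97M-V/def2-TZVP//B3LYP-D3(BJ)/def2-SVP. What lies at the end of the step? The computed result is a reaction energy in free energy (low modes after Grimme, 1 M) between the separate, relaxed molecules of the two sides at ωB97M-V/def2-TZVP//B3LYP-D3(BJ)/def2-SVP in the gas phase that comes to -51.2 kcal/mol. And how high is the climb from the two free partners? The calculation arrives at a barrier in free energy (low modes after Grimme, 1 M) above the separated molecules at ωB97M-V/def2-TZVP//B3LYP-D3(BJ)/def2-SVP in the gas phase that comes to 6.1 kcal/mol. The blind forecast of 13.0 kcal/mol for the barrier in free energy (low modes after Grimme, 1 M) above the separated molecules at ωB97M-V/def2-TZVP//B3LYP-D3(BJ)/def2-SVP in the gas phase lies 6.9 kcal/mol over the calculated value.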